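`Brc1ccc([C:1]#[N+:2][CH-:9][C:8]2=[C:6]([CH3:3])CCC2)cc1`

Here is a question for you: across four different groups on C1, how high is the barrier for moving one hydrogen, and which other quantity changes from member to member along with it?

Take the 4-bromophenyl member as your drawing: `Brc1ccc([C:1]#[N+:2][CH-:9][C:8]2=[C:6]([CH3:3])CCC2)cc1>>Brc1ccc(/[CH:1]=[N:2]/[CH:9]=[C:8]2/CCC[C:6]2=[CH2:3])cc1`. Read the left side with me. C1 carries the aromatic ring and is triple-bonded to N2. N2 bears the formal plus charge, and its neighbour C9 bears the formal minus charge. C9 is joined to C8, and C8 is double-bonded to C6. The reactant also holds a five-membered carbon ring. C8 and C6 both belong to it. C6 carries a methyl group, C3, and H3 is one of the hydrogens of that group.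

Now the right side. What has moved? H3 has left C3 and sits on C1. One bond forms, H3-C1, and one breaks, H3-C3. Around them the drawing rearranges: C3-C6 rises to a double bond, C8-C9 rises to a double bond, C6-C8 drops to a single bond, and C1-N2 drops from a triple to a double bond. All four members share this change.

What differs, then? Only the group on C1. Here are the other three reactants: `[CH3:3][C:6]1=[C:8]([CH-:9][N+:2]#[C:1]c2ccc(Cl)cc2)CCC1`, `[CH3:3][C:6]1=[C:8]([CH-:9][N+:2]#[C:1]c2c(F)c(F)c(F)c(F)c2F)CCC1` and `[CH3:3][C:6]1=[C:8]([CH-:9][N+:2]#[C:1]c2cc(F)cc(F)c2)CCC1`. In each, the varied ring is bonded directly to C1, the carbon that receives H3, and it stands at the opposite end of the chain from C3. You can sort the members into three groups by the drawing. The 4-bromophenyl member and the 4-chlorophenyl member each carry one halogen, para to the bond to C1. The 3,5-difluorophenyl member carries two fluorine atoms, both meta to that bond. The pentafluorophenyl member has fluorine on every free ring position, the two ortho positions included.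

How high is each barrier, and do those three groups show up in the numbers? Let me fix the ground rules for the energies: unless the sentence names something else, read every energy as electronic energy at ωB97M-V/def2-TZVP on geometries from B3LYP-D3(BJ)/def2-SVP in the gas phase and every barrier as measured from the reactant at its lowest located minimum. For the shift of H3 from C3 to C1, the four members stand in rising order of the barrier in electronic energy above the reactant at its lowest located minimum at ωB97M-V/def2-TZVP//B3LYP-D3(BJ)/def2-SVP in the gas phase: the 3,5-difluorophenyl member, 17.3 kcal/mol, and the 4-bromophenyl member, 17.6 kcal/mol, and the pentafluorophenyl member, 17.9 kcal/mol, and the 4-chlorophenyl member, 18.0 kcal/mol, about the same. Across the series the calculation finds a range of 0.7 kcal/mol between the lowest and the highest value of the barrier in electronic energy above the reactant at its lowest located minimum at ωB97M-V/def2-TZVP//B3LYP-D3(BJ)/def2-SVP in the gas phase in the series. Next to that figure you can set a range of 1.1 kcal/mol between the lowest and the highest value of the barrier in electronic energy above the reactant at its lowest located minimum at B3LYP-D3(BJ)/def2-SVP in the gas phase in the series.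

Which other quantity shall we lay beside the barriers? Take the reaction energy, counted between the two ends of the drawing. Here you have the members in rising order of the reaction energy in electronic energy between the reactant and the product, each at its lowest located minimum at ωB97M-V/def2-TZVP//B3LYP-D3(BJ)/def2-SVP in the gas phase: the 3,5-difluorophenyl member, -25.3 kcal/mol, and the 4-bromophenyl member, -24.8 kcal/mol, and the 4-chlorophenyl member, -24.8 kcal/mol, about the same; the pentafluorophenyl member, -23.5 kcal/mol.

Now go to the saddle point itself, where H3 stands between C3 and C1. A word on the analysis we use there: the bond orders are of Wiberg's kind, in the IAO basis and the charges are IAO charges, at B3LYP-D3(BJ)/def2-SVP. Where on the path does this point sit? The transition state is central in all four members. Which of the two bonds to H3 has come further? Look at one member: H3-C3 and H3-C1 are about equally far along at the transition state of the 4-chlorophenyl member. Now look at another: H3-C3 and H3-C1 are about equally far along at the transition state of the pentafluorophenyl member.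

And the distances themselves? The optimised structures have lengths of 1.43 Å for H3-C1 and 1.30 Å for H3-C3 at the transition state of the 3,5-difluorophenyl member and lengths of 1.41 Å for H3-C1 and 1.31 Å for H3-C3 at the transition state of the pentafluorophenyl member. The two members with one para halogen have lengths of 1.43 Å for H3-C1 and 1.31 Å for H3-C3 at the transition state of the 4-bromophenyl member and lengths of 1.42 Å for H3-C1 and 1.31 Å for H3-C3 at the transition state of the 4-chlorophenyl member.

What about the atoms? C1 bears the varied group, and H3 is on its way there. For these two atoms the calculation has -0.01 e on C1 at the transition state of the pentafluorophenyl member and 0.13 e on H3. The 3,5-difluorophenyl member has 0.00 e on C1 at the transition state of the 3,5-difluorophenyl member and 0.12 e on H3. The 4-bromophenyl member has 0.00 e on C1 at the transition state of the 4-bromophenyl member and 0.12 e on H3. The 4-chlorophenyl member has 0.00 e on C1 at the transition state of the 4-chlorophenyl member and 0.13 e on H3.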